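How high is the barrier of this step, and which number should I call the barrier?

Start with the drawing, because it already tells you a lot. The step reads `O=c1o[cH:3][cH:1][cH:4][cH:6]1.c1coc([C:2]#[CH:7])n1>>O=C1O[C@@H:3]2[CH:1]=[CH:4][C@H:6]1[C:2](c1ncco1)=[CH:7]2`. In the six-membered ring of `O=c1[cH:6][cH:4][cH:1][cH:3]o1`, C3 sits next to the ring oxygen and C6 sits next to the carbonyl carbon. In `[CH:7]#[C:2]c1ncco1`, C2 carries the oxazole ring and C7 carries a hydrogen. Two bonds must form, C6-C2 and C3-C7. As drawn, from left to right, this step is a Diels-Alder reaction of a 2-pyrone with an alkyne.

Before any calculation, a forecaster looked at these structures. The forecaster reasoned that the pyrone would be a poor partner because it would lose its delocalization as the new bonds formed. It reasoned that the oxazole ring should activate the alkyne slightly. It expected the bending of the alkyne carbons out of linearity to make the alkyne a sluggish partner all the same.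

Now for numbers, and one convention comes with them: what follows is electronic energy at ωB97M-V/def2-TZVP on geometries from B3LYP-D3(BJ)/def2-SVP in the gas phase wherever nothing else is named, with each barrier counted from the separated molecules. For this saddle point the calculation arrives at a 21.2 kcal/mol barrier in electronic energy above the separated molecules at ωB97M-V/def2-TZVP//B3LYP-D3(BJ)/def2-SVP in the gas phase. The blind forecast of 28.0 kcal/mol for the barrier in electronic energy above the separated molecules at ωB97M-V/def2-TZVP//B3LYP-D3(BJ)/def2-SVP in the gas phase lies 6.8 kcal/mol over the calculated value.

Next, walk through the kinds of energy. Zero-point energy is the vibrational energy that a molecule keeps even at absolute zero. Including it gives a 21.9 kcal/mol barrier in electronic energy with zero-point energy above the separated molecules at ωB97M-V/def2-TZVP//B3LYP-D3(BJ)/def2-SVP in the gas phase. Enthalpy comes next, with a 21.5 kcal/mol barrier in enthalpy above the separated molecules at ωB97M-V/def2-TZVP//B3LYP-D3(BJ)/def2-SVP in the gas phase. Free energy then brings a 34.7 kcal/mol barrier in free energy (harmonic, 1 atm) above the separated molecules at ωB97M-V/def2-TZVP//B3LYP-D3(BJ)/def2-SVP in the gas phase. Treating the low modes separately gives a 35.5 kcal/mol barrier in free energy (low modes after Grimme, 1 atm) above the separated molecules at ωB97M-V/def2-TZVP//B3LYP-D3(BJ)/def2-SVP in the gas phase. The other standard state gives a 32.8 kcal/mol barrier in free energy (harmonic, 1 M) above the separated molecules at ωB97M-V/def2-TZVP//B3LYP-D3(BJ)/def2-SVP in the gas phase and a 33.6 kcal/mol barrier in free energy (low modes after Grimme, 1 M) above the separated molecules at ωB97M-V/def2-TZVP//B3LYP-D3(BJ)/def2-SVP in the gas phase.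

Now keep the geometries and change the level: the barrier in electronic energy above the separated molecules in the gas phase, always with the saddle point and the minima on both sides as optimised at B3LYP-D3(BJ)/def2-SVP, comes to 16.8 kcal/mol at B3LYP-D3(BJ)/def2-SVP, 19.7 kcal/mol at M06-2X/6-311+G(d,p), 17.0 kcal/mol at PBE0-D3(BJ)/def2-TZVP, 22.6 kcal/mol at ωB97X-D/6-311+G(d,p) and 21.2 kcal/mol at ωB97M-V/def2-TZVP. Take the shifts one at a time. To begin with, set against B3LYP-D3(BJ)/def2-SVP, M06-2X/6-311+G(d,p)//B3LYP-D3(BJ)/def2-SVP raises the barrier, counted from the separated molecules, by 2.9 kcal/mol, both in electronic energy in the gas phase. Likewise, set against B3LYP-D3(BJ)/def2-SVP, PBE0-D3(BJ)/def2-TZVP//B3LYP-D3(BJ)/def2-SVP moves the barrier, counted from the separated molecules, by 0.2 kcal/mol, which counts as about the same, both in electronic energy in the gas phase. The third comparison is this: set against B3LYP-D3(BJ)/def2-SVP, ωB97X-D/6-311+G(d,p)//B3LYP-D3(BJ)/def2-SVP raises the barrier, counted from the separated molecules, by 5.8 kcal/mol, both in electronic energy in the gas phase.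

The medium is the remaining setting to vary. Going from the gas phase to a conductor-like polarizable continuum model of acetonitrile at B3LYP-D3(BJ)/def2-SVP, in electronic energy, raises the barrier, counted from the separated molecules, by 1.5 kcal/mol, while going from the gas phase to the SMD (solvation model based on density) continuum model of acetonitrile at B3LYP-D3(BJ)/def2-SVP, in electronic energy, moves the barrier, counted from the separated molecules, by 0.8 kcal/mol, which counts as about the same. Going from the gas phase to a conductor-like polarizable continuum model of toluene at B3LYP-D3(BJ)/def2-SVP, in electronic energy, moves the barrier, counted from the separated molecules, by 0.9 kcal/mol, which counts as about the same, while going from the gas phase to the SMD (solvation model based on density) continuum model of toluene at B3LYP-D3(BJ)/def2-SVP, in electronic energy, moves the barrier, counted from the separated molecules, by 0.5 kcal/mol, which counts as about the same.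

That leaves the question of where the step leads, which is the bicyclic lactone `O=C1O[C@@H]2C=C[C@H]1C(c1ncco1)=C2`. The forecaster reasoned that turning two pi bonds into two sigma bonds would release energy. It expected the lost pyrone stabilization and the bridged lactone frame to offset much of that gain.

The step has a reaction energy of -39.3 kcal/mol in electronic energy between the minima at the two ends of the path at ωB97M-V/def2-TZVP//B3LYP-D3(BJ)/def2-SVP in the gas phase. The geometry's own level has a reaction energy of -35.4 kcal/mol in electronic energy between the minima at the two ends of the path at B3LYP-D3(BJ)/def2-SVP in the gas phase. The step also has a reaction energy of -44.4 kcal/mol in electronic energy between the separate, relaxed molecules of the two sides at ωB97M-V/def2-TZVP//B3LYP-D3(BJ)/def2-SVP in the gas phase. The blind forecast of -15.0 kcal/mol for the reaction energy in electronic energy between the separate, relaxed molecules of the two sides at ωB97M-V/def2-TZVP//B3LYP-D3(BJ)/def2-SVP in the gas phase lies 29.4 kcal/mol over the calculated value.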